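What does the drawing itself say before any energy enters? The step in question is `CCO[C:9]1=[C:7](OC)[CH2:8][S:3](=O)(=O)[CH2:2]1>>CCO[C:9]([C:7](OC)=[CH2:8])=[CH2:2].O=[S:3]=O`. The ring of the reactant has five members. S3 carries two oxygens and sits between the methylene carbons C2 and C8. C9, bonded to C2, bears the ethoxy group, and C7, bonded to C8, bears the methoxy group. C7 and C9 share the ring double bond. C8-S3 and C2-S3 break, C8-C7 and C9-C2 rise to double bonds, and C7-C9 drops to a single bond. The step drawn here, read from left to right, is a cheletropic loss of sulfur dioxide from a 3-sulfolene to a diene.

How high must the climb be? The forecaster reasoned that the barrier should come from two strong carbon-sulfur bonds stretching at once. It reasoned that the sulfur dioxide fragment would gain its full stabilisation only late along the path. The forecaster expected the oxygen lone pairs of the two alkoxy groups to donate into the developing diene. That donation should ease a product-like transition state and put the barrier somewhat below that of the bare parent ring. The forecaster judged the overall balance to be uphill in electronic energy. It reasoned that two carbon-sulfur sigma bonds would go for one extra pi bond and stronger sulfur-oxygen bonds. It expected the alkoxy groups to trim that cost a little.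

A barrier means nothing until its terms are fixed. What follows is electronic energy at ωB97M-V/def2-TZVP on geometries from B3LYP-D3(BJ)/def2-SVP in the gas phase wherever nothing else is named, with each barrier counted from the reactant at its lowest located minimum. The calculation finds a barrier of 32.6 kcal/mol in electronic energy above the reactant at its lowest located minimum at ωB97M-V/def2-TZVP//B3LYP-D3(BJ)/def2-SVP in the gas phase. As for the height of the climb, the blind forecast of 34.0 kcal/mol for the barrier in electronic energy above the reactant at its lowest located minimum at ωB97M-V/def2-TZVP//B3LYP-D3(BJ)/def2-SVP in the gas phase was 1.4 kcal/mol too high, which counts as a hit.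

Is that the only number a careful reader should accept? Zero-point energy is the vibrational energy a molecule keeps even at absolute zero. Adding it yields a barrier of 31.1 kcal/mol in electronic energy with zero-point energy above the reactant at its lowest located minimum at ωB97M-V/def2-TZVP//B3LYP-D3(BJ)/def2-SVP in the gas phase. Enthalpy brings a barrier of 31.1 kcal/mol in enthalpy above the reactant at its lowest located minimum at ωB97M-V/def2-TZVP//B3LYP-D3(BJ)/def2-SVP in the gas phase. Next comes a barrier of 31.3 kcal/mol in free energy (harmonic, 1 atm) above the reactant at its lowest located minimum at ωB97M-V/def2-TZVP//B3LYP-D3(BJ)/def2-SVP in the gas phase. Treating the low modes separately yields a barrier of 31.0 kcal/mol in free energy (low modes after Grimme, 1 atm) above the reactant at its lowest located minimum at ωB97M-V/def2-TZVP//B3LYP-D3(BJ)/def2-SVP in the gas phase. The standard state remains to be checked, with a barrier of 31.3 kcal/mol in free energy (harmonic, 1 M) above the reactant at its lowest located minimum at ωB97M-V/def2-TZVP//B3LYP-D3(BJ)/def2-SVP in the gas phase and a barrier of 31.0 kcal/mol in free energy (low modes after Grimme, 1 M) above the reactant at its lowest located minimum at ωB97M-V/def2-TZVP//B3LYP-D3(BJ)/def2-SVP in the gas phase.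

How much depends on the level, with the geometries left alone? The barrier in electronic energy above the reactant at its lowest located minimum in the gas phase, always with the saddle point and the minima on both sides as optimised at B3LYP-D3(BJ)/def2-SVP, comes to 16.9 kcal/mol at B3LYP-D3(BJ)/def2-SVP, 26.6 kcal/mol at M06-2X/6-311+G(d,p), 27.2 kcal/mol at ωB97X-D/6-311+G(d,p) and 32.6 kcal/mol at ωB97M-V/def2-TZVP. Take the shifts one by one. In electronic energy in the gas phase, the change from B3LYP-D3(BJ)/def2-SVP to M06-2X/6-311+G(d,p)//B3LYP-D3(BJ)/def2-SVP raises the barrier, counted from the reactant at its lowest located minimum, by 9.7 kcal/mol. In electronic energy in the gas phase, the change from B3LYP-D3(BJ)/def2-SVP to ωB97X-D/6-311+G(d,p)//B3LYP-D3(BJ)/def2-SVP raises the barrier, counted from the reactant at its lowest located minimum, by 10.3 kcal/mol.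

What of a surrounding medium? Going from the gas phase to a conductor-like polarizable continuum model of acetonitrile at B3LYP-D3(BJ)/def2-SVP, in electronic energy, moves the barrier, counted from the reactant at its lowest located minimum, by 0.1 kcal/mol, which counts as about the same, and going from the gas phase to the SMD (solvation model based on density) continuum model of acetonitrile at B3LYP-D3(BJ)/def2-SVP, in electronic energy, moves the barrier, counted from the reactant at its lowest located minimum, by 0.3 kcal/mol, which counts as about the same. Next, going from the gas phase to a conductor-like polarizable continuum model of toluene at B3LYP-D3(BJ)/def2-SVP, in electronic energy, moves the barrier, counted from the reactant at its lowest located minimum, by 0.2 kcal/mol, which counts as about the same, and going from the gas phase to the SMD (solvation model based on density) continuum model of toluene at B3LYP-D3(BJ)/def2-SVP, in electronic energy, moves the barrier, counted from the reactant at its lowest located minimum, by 0.5 kcal/mol, which counts as about the same.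

Where does the step lead? The step has a 10.5 kcal/mol reaction energy in electronic energy between the minima at the two ends of the path at ωB97M-V/def2-TZVP//B3LYP-D3(BJ)/def2-SVP in the gas phase. Its minima also give a -4.2 kcal/mol reaction energy in electronic energy between the minima at the two ends of the path at B3LYP-D3(BJ)/def2-SVP in the gas phase. The calculation adds a 9.2 kcal/mol reaction energy in electronic energy between the separate, relaxed molecules of the two sides at ωB97M-V/def2-TZVP//B3LYP-D3(BJ)/def2-SVP in the gas phase. The blind forecast of 18.0 kcal/mol for the reaction energy in electronic energy between the separate, relaxed molecules of the two sides at ωB97M-V/def2-TZVP//B3LYP-D3(BJ)/def2-SVP in the gas phase was 8.8 kcal/mol too high.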